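`c1cc([C@@H:7]2[CH:8]=[CH:2][CH2:6][N:5]=[N:1]2)co1`

Two bonds have to break: C7-N1 and C6-N5. C7-C8 rises to a double bond, C2-C6 rises to a double bond, C8-C2 drops to a single bond, and N5-N1 ends as the triple bond of the departing nitrogen molecule. The six-membered ring of `[CH:2]1=[CH:8][C@@H:7](c2ccoc2)[N:1]=[N:5][CH2:6]1` opens, leaving `[CH2:6]=[CH:2]/[CH:8]=[CH:7]\c1ccoc1` and `N#N`. The furan ring on C7 stands outside this list of changes.

How high is the saddle point on the way? A careful reader asks what that question means: high in which kind of energy, and counted from where? The convention comes straight away: barriers are counted from the reactant at its lowest located minimum; unless something else is named they are given in electronic energy, in the gas phase, at ωB97M-V/def2-TZVP//B3LYP-D3(BJ)/def2-SVP. For this loss of nitrogen, the calculation finds a barrier of 12.9 kcal/mol in electronic energy above the reactant at its lowest located minimum at ωB97M-V/def2-TZVP//B3LYP-D3(BJ)/def2-SVP in the gas phase.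

What happens to that figure once the molecule is allowed its vibrations? The first correction brings a barrier of 11.1 kcal/mol in electronic energy with zero-point energy above the reactant at its lowest located minimum at ωB97M-V/def2-TZVP//B3LYP-D3(BJ)/def2-SVP in the gas phase. Measured against the same saddle point at the geometry level, going from electronic energy to electronic energy with zero-point energy at B3LYP-D3(BJ)/def2-SVP in the gas phase lowers the barrier, counted from the reactant at its lowest located minimum, by 1.8 kcal/mol. Thermal terms come next, with a barrier of 11.2 kcal/mol in enthalpy above the reactant at its lowest located minimum at ωB97M-V/def2-TZVP//B3LYP-D3(BJ)/def2-SVP in the gas phase.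

One further quantity needs defining. The free energy of activation is the free-energy difference between the saddle point and the starting minimum, the quantity that enters the rate of a step.

What is its value? The harmonic treatment gives a barrier of 11.3 kcal/mol in free energy (harmonic, 1 atm) above the reactant at its lowest located minimum at ωB97M-V/def2-TZVP//B3LYP-D3(BJ)/def2-SVP in the gas phase. Does the handling of the low modes matter? Their treatment after Grimme brings a barrier of 11.1 kcal/mol in free energy (low modes after Grimme, 1 atm) above the reactant at its lowest located minimum at ωB97M-V/def2-TZVP//B3LYP-D3(BJ)/def2-SVP in the gas phase, and going from electronic energy to free energy (low modes after Grimme, 1 atm) at B3LYP-D3(BJ)/def2-SVP in the gas phase lowers the barrier, counted from the reactant at its lowest located minimum, by 1.7 kcal/mol. What remains to be known about the standard state? For the molar standard state the calculation holds a barrier of 11.3 kcal/mol in free energy (harmonic, 1 M) above the reactant at its lowest located minimum at ωB97M-V/def2-TZVP//B3LYP-D3(BJ)/def2-SVP in the gas phase, and beside it a barrier of 11.1 kcal/mol in free energy (low modes after Grimme, 1 M) above the reactant at its lowest located minimum at ωB97M-V/def2-TZVP//B3LYP-D3(BJ)/def2-SVP in the gas phase.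

That leaves the starting point of the count. The reactant is one molecule, so the count starts from that molecule alone. Which minimum, though: the lowest one, or the one at the reactant end of the path? Taken from the end of the path itself, the climb comes out as a barrier of 12.9 kcal/mol in electronic energy above the minimum at the reactant end of the path at ωB97M-V/def2-TZVP//B3LYP-D3(BJ)/def2-SVP in the gas phase.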